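Exam question: for the step `COC(=O)[N-:5]/[N+:4](C)=[N:6]/C.N#CC[CH:3]=[CH2:1]>>COC(=O)[N:5]1[N:4](C)[N:6](C)[CH2:1][C@H:3]1CC#N`, how far along its path does the saddle point lie, and where does that stand among steps of the same class?

Two bonds have to be made, N6-C1 and N5-C3, and the two bonds that give way stay in place as single bonds: N6-N4 drops to a single bond, and C1-C3 drops to a single bond. The step drawn here, read from left to right, is a 1,3-dipolar cycloaddition of an azimine to an alkene.

The azimine `COC(=O)[N-:5]/[N+:4](C)=[N:6]/C` is an open chain of three nitrogen atoms, N5, N4 and N6. As drawn, N5 bears the formal negative charge, N4 bears the formal positive charge, and a double bond joins N4 to N6. N5 carries a methoxycarbonyl group, which places a carbonyl carbon next to N5, with the methoxy group on that carbon. N4, the central atom of the chain, carries a methyl group. N6 also carries a methyl group.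

The alkene `N#CC[CH:3]=[CH2:1]` has a terminal double bond. C1 is its methylene end, with two hydrogens and no substituent. C3 carries one hydrogen and a cyanomethyl group, which places a methylene carbon next to C3, with the cyano group on that carbon.

The new bonds join the two ends of the nitrogen chain to the two alkene carbons: N6 goes to the methylene end C1, and N5 goes to C3, the carbon with the cyanomethyl group. Each of the four atoms N5, N6, C1 and C3 gains one new bond, and N4 gains none.

The product `COC(=O)[N:5]1[N:4](C)[N:6](C)[CH2:1][C@H:3]1CC#N` is a saturated five-membered ring of N5, N4, N6, C1 and C3, with three nitrogens in a row and two carbons, and it carries no formal charge. N5 keeps its methoxycarbonyl group, N4 and N6 keep their methyl groups, and C3 keeps its cyanomethyl group and is drawn as a stereocentre of one configuration. The cyano group and the methoxycarbonyl group take no part in the bonds that change.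

At the saddle point the ring of the reacting atoms has the endo shape.

A bond's progress is the share made of its change in Wiberg bond order from end to end of the path; the energies, electronic, in the gas phase, at B3LYP-D3(BJ)/def2-SVP, count from the complex of the two partners. The step has a barrier of 15.1 kcal/mol and a reaction energy of -30.1 kcal/mol. The saddle point in numbers: N6-C1 2.04 Å (bond order 0.46) and N5-C3 2.10 Å (bond order 0.38). At the saddle point the two forming bonds have come 42% of their way on the mean; its class, 45 steps computed alike, has a median of 39%, with eight of ten from 35% to 41%: this step lies at the upper edge of that span, within a point of its end. Cut in two at their median reaction energy, -26.9 kcal/mol, these steps part so: the more downhill half has its saddle points at a median of 38%, the other half at 40%: in this class the bonds have come less far at the saddle points of the more downhill steps; this step is of the more downhill half. Three classes, computed alike and ordered by their median reaction energies, each with that median and, behind it, the median of how far the bonds have come at its saddle points: 46 steps of the kind a 1,3-dipolar cycloaddition of a nitrile ylide to an alkyne: -91.5 kcal/mol, 16%; this step's own class, 45 steps: -26.9 kcal/mol, 39%; 67 steps of the kind a [1,7]-sigmatropic hydrogen shift: -3.7 kcal/mol, 49%. On a next step of this step's class allow for 4 points to either side of the class's median: eight of ten or more of its steps lie within that; less far the more downhill that next step is.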